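The bonds that have to be made in `C[C:6]#[N+:5][CH2-:2].FC(F)(F)[C:1]1=[CH:7]CCCC1>>C[C:6]1=[N:5][CH2:2][C@:1]2(C(F)(F)F)CCCC[C@H:7]12` are C6-C7 and C2-C1, and none has to be broken. The step drawn here, read from left to right, is a 1,3-dipolar cycloaddition of a nitrile ylide to an alkene. The nitrile ylide `C[C:6]#[N+:5][CH2-:2]` is a chain of three atoms: C6 carries a methyl group and is joined to N5 by a triple bond, N5 bears a formal positive charge, and C2 is a methylene end with a formal negative charge. The alkene `FC(F)(F)[C:1]1=[CH:7]CCCC1` is a six-membered ring with its double bond between C1 and C7; C1 carries the trifluoromethyl group and C7 one hydrogen. In the step, C7-C1 drops to a single bond. The product `C[C:6]1=[N:5][CH2:2][C@:1]2(C(F)(F)F)CCCC[C@H:7]12` holds a new five-membered ring of C6, N5, C2, C1 and C7, fused to the six-membered ring along C7-C1, and a double bond joins C6 and N5 within it. C1 now bears C2, C7, the trifluoromethyl group and a ring methylene; C7 bears C6, C1, a hydrogen and a ring methylene. The product carries no formal charges. The geometries come from B3LYP-D3(BJ)/def2-SVP; the barriers, electronic energies in the gas phase, count from the separated molecules. From B3LYP/def2-SVP to B3LYP-D3(BJ)/def2-SVP this step's barrier goes from 12.3 kcal/mol to 3.2 kcal/mol: by -9.1 kcal/mol. That move has a median of -7.2 kcal/mol in its class (250 steps computed alike) and runs from -8.7 kcal/mol to -6.1 kcal/mol in eight of ten: this step lies under the lower end of that span. For a next step computed alike expect the barrier at B3LYP-D3(BJ)/def2-SVP within 1.5 kcal/mol of its barrier at B3LYP/def2-SVP plus the class's median: it held in eight of ten or more of these steps. By themselves this step's two barriers differ by 9.1 kcal/mol; counting the median in, the sum is 5.1 kcal/mol, the distance 1.9 kcal/mol: outside the allowance. This step does not belong to the 250 steps counted.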